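`C[C:5](C)(C)[NH:1][N:8]=[C:7]=O`

The bonds of this step change in a ring of four reacting atoms at the saddle point, C5, N1, C7 and N8, and the reaction is drawn as `C[C:5](C)(C)[NH:1][N:8]=[C:7]=O>>C[C:5](C)(C)[N:8]1[C:7](=O)[NH:1]1`. What changes in this step is this: two carbon-nitrogen bonds form, a carbon-nitrogen bond breaks and a carbon-nitrogen double bond becomes a single bond; the class of this step holds steps that start from one molecule, taken from a public data set and computed anew, that share one pattern of such changes with it. Of a structure only the changing bonds, and which of them have an atom in common, decide on membership; 10 non-hydrogen atoms is the largest member's size.

The reactant is a single open-chain molecule. C5 is the central carbon of a tert-butyl group: it carries three methyl groups, and its fourth bond goes to N1. N1 carries one hydrogen and is singly bonded to N8. N8 bears no hydrogen and is doubly bonded to C7, and C7 is doubly bonded to an oxygen atom. N8, C7 and this oxygen form an isocyanate group, attached through N8 to N1.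

In the step, C5-N1 breaks and C5-N8 forms, and the tert-butyl group has N8 as its new nitrogen partner. N1-C7 forms as a new bond between the two ends of the nitrogen-nitrogen-carbon chain, and N8-C7 drops to a single bond. The product contains a new three-membered ring of N1, N8 and C7, in which N8 bears the tert-butyl group, N1 a hydrogen and C7 a carbonyl oxygen.

In this class one molecule passes through the saddle point; level, geometries and harmonic frequencies: B3LYP-D3(BJ)/def2-SVP, gas phase; both barriers count from the minimum at the reactant end of the path. Zero-point energy is what a molecule's vibrations keep at absolute zero; a barrier takes in its change from starting point to saddle point. -3.4 kcal/mol: that is the correction of this step, whose barrier is 91.2 kcal/mol in electronic energy and 87.8 kcal/mol with zero-point energy. The class is counted over 97 steps: their median correction is -1.9 kcal/mol, and four in five of them fall between -3.4 kcal/mol and -1.0 kcal/mol; the step told here lies at the lower end of that range. For a further step of the class: its electronic barrier less 1.9 kcal/mol, margin 1.5 kcal/mol: enough in at least four of five counted steps. For this step the median correction gives 89.3 kcal/mol, the computed barrier 87.8 kcal/mol: a gap of 1.5 kcal/mol, inside the margin.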